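Start with what sits on the atoms that are going to react. The diene is `F[C:8]([CH:7]=[CH2:5])=[CH2:4]`. A fluorine sits on C8, an inner carbon, and C8 carries the methylene end C4. The other inner carbon, C7, bears one hydrogen and carries the methylene end C5, two bonds away from C8. The partner is the aldehyde `FC(F)[CH:3]=[O:9]`. Its carbon C3 is double-bonded to O9 and bears a difluoromethyl group.

Each diene end has to find one atom of the aldehyde, and that can happen in two ways. One way is drawn as `F[C:8]([CH:7]=[CH2:5])=[CH2:4].FC(F)[CH:3]=[O:9]>>FC(F)[C@H:3]1[CH2:4][C:8](F)=[CH:7][CH2:5][O:9]1`. Here C4-C3 forms and C5-O9 forms. The other way is drawn as `F[C:8]([CH:7]=[CH2:5])=[CH2:4].FC(F)[CH:3]=[O:9]>>FC(F)[C@@H:3]1[CH2:5][CH:7]=[C:8](F)[CH2:4][O:9]1`. Here C5-C3 forms and C4-O9 forms. Either way the product is a ring of six atoms with O9 in it, C3-O9, C4-C8 and C5-C7 each drop to a single bond, and the double bond of the ring ends up next to the fluorine. Each way also comes in two shapes, so four paths go by four names: endo meta, exo meta, endo para and exo para.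

The forecaster reasoned that the fluorine on C8 would steady positive character on C8 once C4 had started to bond to C3. It expected that O9 would then close onto C5. On the para paths the positive character would fall on C7, where the fluorine could not help it. The oxygen would also be forced onto C4 beside the fluorinated carbon, and the forecaster thought that the two electronegative groups would repel each other. The forecaster judged that both meta paths would lie below both para paths. It expected that the endo arrangement would help the meta pair through a favourable contact between the difluoromethyl group and the diene's developing pi system. It expected that the same arrangement would only burden the para pair. The forecaster expected that the barriers would rise in the order endo meta, exo meta, exo para, endo para.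

Unless the sentence names something else, read every energy as electronic energy at ωB97M-V/def2-TZVP on geometries from B3LYP-D3(BJ)/def2-SVP in the gas phase and every barrier as measured from the separated molecules. The blind forecast that the barriers would rise in the order the endo meta path, the exo meta path, the exo para path and the endo para path holds as far as the calculation tells them apart: in rising order of the barrier in electronic energy above the separated molecules at ωB97M-V/def2-TZVP//B3LYP-D3(BJ)/def2-SVP in the gas phase: the exo meta path, 18.4 kcal/mol, and the endo meta path, 18.6 kcal/mol, about the same; the endo para path, 23.2 kcal/mol, and the exo para path, 23.3 kcal/mol, about the same.

Now go back to the bonds themselves. Bond orders are Wiberg bond orders in the IAO basis, at B3LYP-D3(BJ)/def2-SVP. The optimised structure of the endo meta path has C4-C3 at 2.01 Å and C5-O9 at 2.12 Å at the transition state of the endo meta path. In that structure C4-C3 stands at 48% of its change in bond order, and C5-O9 stands at 31% of its change in bond order.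

The exo meta path shows C4-C3 at 2.04 Å and C5-O9 at 2.11 Å at the transition state of the exo meta path. Its bonds read like this: C4-C3 stands at 47% of its change in bond order, and C5-O9 stands at 31% of its change in bond order.

Over on the para side the new bonds are different ones, and the endo para path has C5-C3 at 1.99 Å and C4-O9 at 2.11 Å at the transition state of the endo para path. Here C5-C3 stands at 49% of its change in bond order, and C4-O9 stands at 33% of its change in bond order.

The exo para path shows C5-C3 at 2.06 Å and C4-O9 at 2.07 Å at the transition state of the exo para path. For this one, C5-C3 stands at 46% of its change in bond order, and C4-O9 stands at 35% of its change in bond order.

Now put the barriers next to each other. For the meta pair, the barrier in electronic energy above the separated molecules at ωB97M-V/def2-TZVP//B3LYP-D3(BJ)/def2-SVP in the gas phase of the endo meta path and that of the exo meta path lie 0.2 kcal/mol apart, which counts as about the same. The exo meta path and the endo meta path lie too close to name a winner. Across the fork, the barrier in electronic energy above the separated molecules at ωB97M-V/def2-TZVP//B3LYP-D3(BJ)/def2-SVP in the gas phase of the endo para path lies 4.8 kcal/mol above that of the exo meta path. The other para shape gives a second gap: the barrier in electronic energy above the separated molecules at ωB97M-V/def2-TZVP//B3LYP-D3(BJ)/def2-SVP in the gas phase of the exo para path lies 4.9 kcal/mol above that of the exo meta path.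

What kind of saddle point does each path have? The transition state of the endo meta path is early, and the transition state of the exo meta path is early. On the para side, the transition state of the endo para path is central, and the transition state of the exo para path is central.

And the balance between the two new bonds? At the transition state of the endo meta path, C5-O9 is less advanced than C4-C3. At the transition state of the exo meta path, C5-O9 is less advanced than C4-C3. At the transition state of the endo para path, C5-C3 is further along than C4-O9.

Now the products. In rising order of the reaction energy in electronic energy between the separate, relaxed molecules of the two sides at ωB97M-V/def2-TZVP//B3LYP-D3(BJ)/def2-SVP in the gas phase: the endo meta path, -33.5 kcal/mol, and the exo meta path, -33.5 kcal/mol, about the same; the endo para path, -32.2 kcal/mol, and the exo para path, -32.2 kcal/mol, about the same.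

Does the reaction energy go along with the barrier here?

Among the four paths, in every pair that differs in both, the lower barrier in electronic energy above the separated molecules at ωB97M-V/def2-TZVP//B3LYP-D3(BJ)/def2-SVP in the gas phase goes with the lower reaction energy between the separate, relaxed molecules of the two sides.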